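`N#C[C:7]1(C#N)[CH2:3][N:6]1c1ccc(-c2c(F)c(F)c(F)c(F)c2F)cc1`

The exam question: how high is the barrier of the step below, and which number does the word "barrier" stand for?

The reactant holds a three-membered ring of two carbons and one nitrogen. C7 is the ring carbon that carries two cyano groups. C3 is the other ring carbon, a methylene end with two hydrogens and no further substituent. N6 carries a phenyl ring, and that phenyl ring bears a pentafluorophenyl ring at its para position. The step as drawn is `N#C[C:7]1(C#N)[CH2:3][N:6]1c1ccc(-c2c(F)c(F)c(F)c(F)c2F)cc1>>N#C[C-:7](C#N)[N+:6](c1ccc(-c2c(F)c(F)c(F)c(F)c2F)cc1)=[CH2:3]`. Reading the two sides against each other, C7-C3 breaks and the ring is lost. N6-C3 rises to a double bond. The drawn product has a formal positive charge on N6 and a formal negative charge on C7, which still holds both cyano groups.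

The step drawn here, read from left to right, is a ring opening of an aziridine to an azomethine ylide.

Three questions are open. How high is the saddle point of this ring opening? How far does the figure move from one kind of energy to the next, and from one starting point of the count to another? Where does the step end?

For the answer, energies are given in electronic energy at ωB97M-V/def2-TZVP//B3LYP-D3(BJ)/def2-SVP in the gas phase, unless something else is named, and a barrier is counted from the reactant at its lowest located minimum. The bare electronic energy is the natural place to begin, and here the step faces a 32.8 kcal/mol barrier in electronic energy above the reactant at its lowest located minimum at ωB97M-V/def2-TZVP//B3LYP-D3(BJ)/def2-SVP in the gas phase.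

Zero-point energy is the vibrational energy that a molecule keeps even in its lowest vibrational state. With this term included, the ring opening has a 31.4 kcal/mol barrier in electronic energy with zero-point energy above the reactant at its lowest located minimum at ωB97M-V/def2-TZVP//B3LYP-D3(BJ)/def2-SVP in the gas phase. The shift can also be read at the geometry level alone: going from electronic energy to electronic energy with zero-point energy at B3LYP-D3(BJ)/def2-SVP in the gas phase lowers the barrier, counted from the reactant at its lowest located minimum, by 1.4 kcal/mol.

Enthalpy is the next kind, and for it the calculation has a 31.5 kcal/mol barrier in enthalpy above the reactant at its lowest located minimum at ωB97M-V/def2-TZVP//B3LYP-D3(BJ)/def2-SVP in the gas phase. Free energy then brings a 31.2 kcal/mol barrier in free energy (harmonic, 1 atm) above the reactant at its lowest located minimum at ωB97M-V/def2-TZVP//B3LYP-D3(BJ)/def2-SVP in the gas phase. At the geometry level, going from electronic energy to free energy (harmonic, 1 atm) at B3LYP-D3(BJ)/def2-SVP in the gas phase lowers the barrier, counted from the reactant at its lowest located minimum, by 1.6 kcal/mol.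

What happens when the low modes are treated differently? The ring opening then shows a 31.3 kcal/mol barrier in free energy (low modes after Grimme, 1 atm) above the reactant at its lowest located minimum at ωB97M-V/def2-TZVP//B3LYP-D3(BJ)/def2-SVP in the gas phase.

And the standard state? The harmonic treatment gives a 31.2 kcal/mol barrier in free energy (harmonic, 1 M) above the reactant at its lowest located minimum at ωB97M-V/def2-TZVP//B3LYP-D3(BJ)/def2-SVP in the gas phase. The treatment of the low modes gives a 31.3 kcal/mol barrier in free energy (low modes after Grimme, 1 M) above the reactant at its lowest located minimum at ωB97M-V/def2-TZVP//B3LYP-D3(BJ)/def2-SVP in the gas phase.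

From where is the barrier counted? Every figure so far starts from the reactant at its lowest located minimum. The minimum at the reactant end of the path is a starting point of its own, and from that minimum the step has a 32.9 kcal/mol barrier in electronic energy above the minimum at the reactant end of the path at ωB97M-V/def2-TZVP//B3LYP-D3(BJ)/def2-SVP in the gas phase.

The last question concerns the end of the path.

The step has a reaction energy of 7.6 kcal/mol in electronic energy between the minima at the two ends of the path at ωB97M-V/def2-TZVP//B3LYP-D3(BJ)/def2-SVP in the gas phase.

The path shows a reaction energy of -0.6 kcal/mol in electronic energy between the minima at the two ends of the path at B3LYP-D3(BJ)/def2-SVP in the gas phase.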